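The bonds that have to be made and broken are read off the labelled reaction `C[C:1]#[N+:2][CH2-:5].N#CC[N:8]=[CH2:3]>>C[C:1]1=[N:2][CH2:5][N:8](CC#N)[CH2:3]1`. The step drawn here, read from left to right, is a 1,3-dipolar cycloaddition of a nitrile ylide to an imine. The left side holds two molecules. In the nitrile ylide, C1 bears a methyl group and is triply bonded to N2, which carries a positive formal charge; N2 is bonded to the methylene carbon C5, which carries a negative formal charge. In the imine, the methylene carbon C3 is doubly bonded to N8, and N8 bears a cyanomethyl group. The right side holds one molecule, `C[C:1]1=[N:2][CH2:5][N:8](CC#N)[CH2:3]1`, which carries no formal charge. Two bonds form: C1-C3 joins the methyl-bearing carbon of the ylide to the methylene carbon of the imine, and C5-N8 joins the negatively charged carbon of the ylide to the imine nitrogen. These two new bonds close a five-membered ring. None of the drawn bonds is gone on the product side. C3-N8 drops to a single bond, and the triple bond at C1 is drawn as a double bond in the ring. Everything here is at B3LYP-D3(BJ)/def2-SVP in the gas phase, the geometries and harmonic frequencies too; each reaction energy is the difference between the separate, relaxed molecules of the two sides: what the product side has, less what the reactant side has; throughout this class two molecules become one; 298.15 K, every species an ideal gas at 1 atm. In electronic energy the reaction energy is -66.3 kcal/mol, in free energy -47.4 kcal/mol: this step's correction comes to +18.9 kcal/mol. By itself the entropy term is +14.6 kcal/mol: of two molecules' translation and rotation only one molecule's is left in the product; the remaining +4.3 kcal/mol of the correction comes from zero-point energy and thermal enthalpy. Across all classes, over 22,021 computed steps in which two molecules become one (none larger than 28 non-hydrogen atoms), around a median of +18.1 kcal/mol, four in five of the corrections lie from +16.1 kcal/mol to +19.7 kcal/mol; where no class is known, add 18.1 kcal/mol to the electronic reaction energy and keep a margin of 2.0 kcal/mol. That margin comes from the classes counted, most of them cycloadditions, and does not hold for every class: many steps that join two molecules add only about 15 kcal/mol. Among 45 counted steps of this class the median correction is +19.3 kcal/mol; +18.7 kcal/mol to +20.1 kcal/mol holds four in five; this step lies inside that range. The class's rule gives a further step's reaction energy in free energy as its electronic reaction energy plus 19.3 kcal/mol, give or take 0.8 kcal/mol, as far as that range reaches from the median; the margins told here describe the correction's spread, not the reaction energy's accuracy. The coarser rule, worked on this step, gives -48.2 kcal/mol where the calculation has -47.4 kcal/mol: 0.8 kcal/mol apart, inside the coarser rule's margin of 2.0 kcal/mol. With the class known, -66.3 kcal/mol plus 19.3 kcal/mol comes to -47.0 kcal/mol, which leaves 0.4 kcal/mol to the computed -47.4 kcal/mol, inside the class's margin of 0.8 kcal/mol; of the two the class's rule lands nearer.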